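`FC(F)(F)C/[C:6](=[O+:5]/[O-:7])[CH2:8]C(F)(F)F`

The central carbon C6 of `[O-:7][O+:5]=[C:6](CC(F)(F)F)[CH2:8]C(F)(F)F` carries two methylene groups, each capped by a trifluoromethyl group, and a double bond to O5, which is bonded to the end oxygen O7. The step as drawn is `FC(F)(F)C/[C:6](=[O+:5]/[O-:7])[CH2:8]C(F)(F)F>>FC(F)(F)C/[C:6]([O:5][OH:7])=[CH:8]\C(F)(F)F`. The step drawn here, read from left to right, is a 1,4-shift of a hydrogen from the syn alkyl group of a carbonyl oxide to its end oxygen. The reactant bears a formal positive charge on O5 and a formal negative charge on O7. The migrating hydrogen H8 starts on C8, one of the two methylene carbons, and C8 also bears another hydrogen and a trifluoromethyl group. The H8-C8 bond breaks and the H8-O7 bond forms. The C8-C6 bond rises to a double bond, and the C6-O5 bond drops to a single bond. The product `[OH:7][O:5]/[C:6](=[CH:8]/C(F)(F)F)CC(F)(F)F` is a hydroperoxide on a new carbon-carbon double bond: O7 now bears the former H8, C6 bears O5 and the other methylene group, C8 bears one hydrogen and the trifluoromethyl group, and neither oxygen carries a formal charge. Gas phase, electronic energies, barriers from the reactant at its lowest located minimum; the geometries come from B3LYP-D3(BJ)/def2-SVP. Between B3LYP-D3(BJ)/def2-SVP and ωB97M-V/def2-TZVP this step's barrier moves by -0.7 kcal/mol: from 13.9 kcal/mol to 13.2 kcal/mol. Of its class 52 steps are computed alike: for them that move has a median of +0.1 kcal/mol, and eight of ten lie between -0.9 kcal/mol and +0.8 kcal/mol: this step lies inside that span. The class's median move, +0.1 kcal/mol, is small: what counts on a next step of this class computed alike is the allowance: the barrier at B3LYP-D3(BJ)/def2-SVP with the median added came within 1.0 kcal/mol of the barrier at ωB97M-V/def2-TZVP in eight of ten or more of these steps. This step itself: 13.9 kcal/mol at B3LYP-D3(BJ)/def2-SVP against 13.2 kcal/mol at ωB97M-V/def2-TZVP, 0.7 kcal/mol apart; with the median added 14.0 kcal/mol, 0.8 kcal/mol apart: within the allowance; for this one step adding the median widens the miss. This step is itself among the 52 steps counted.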